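In `C[C:4][O:2]C.COC[SiH3:6]>>COC[SiH2:6][C@@H:4](C)[O:2]C` the bonds to be made are C4-Si6 and C4-H6, and the bond to be broken is Si6-H6. The step drawn here, read from left to right, is an insertion of a singlet carbene into the Si-H bond of a hydrosilane. Two molecules stand on the left. `C[C:4][O:2]C` is methoxy(methyl)carbene, in which C4 is the carbene carbon and O2 is the oxygen of the methoxy group on it. `COC[SiH3:6]` is (methoxymethyl)silane, with Si6 as its silicon and H6 as one of the three hydrogens on that silicon. One molecule stands on the right: `COC[SiH2:6][C@@H:4](C)[O:2]C`, a silane with a methoxymethyl group and a methoxyethyl group on Si6. C4 is the carbon through which the methoxyethyl group is attached, and H6 now sits on that carbon. The carbene carbon has two bonded neighbours and no hydrogen as drawn. In the product C4 has four different substituents and is a stereocentre, drawn as a single configuration. A single level serves throughout, B3LYP-D3(BJ)/def2-SVP in the gas phase, for geometries and harmonic frequencies too; for both reaction energies the reactant side's energy is taken off the product side's: a difference between the separate, relaxed molecules of the two sides; throughout this class two molecules become one; free energies are for ideal gases at 298.15 K, each species at 1 atm. This step's reaction energy: -66.6 kcal/mol in electronic energy, -49.3 kcal/mol in free energy; the correction is +17.3 kcal/mol. Two molecules end as one, so free motion has turned into vibration: the entropy term alone comes to +12.8 kcal/mol; beside the entropy term stands +4.5 kcal/mol of zero-point energy and thermal enthalpy. Class aside, over 22,021 computed steps in which two molecules become one, none larger than 28 non-hydrogen atoms, +18.1 kcal/mol is the median correction, and from +16.1 kcal/mol to +19.7 kcal/mol lie four in five; for a similar step of a class not counted here: add 18.1 kcal/mol to its electronic reaction energy; margin 2.0 kcal/mol. The margin is too narrow for some kinds of joining, though, whose correction is only about 15 kcal/mol. +16.8 kcal/mol is the median correction of 39 counted steps of this one class; four in five of them lie from +15.1 kcal/mol to +18.3 kcal/mol; this step's own correction lies inside that range. The reaction energy in free energy of a further step of this class is estimated by its electronic reaction energy plus 16.8 kcal/mol, the margin being 1.7 kcal/mol, that range's farthest reach from its median; the two margins come from how far the corrections scatter; the error of the level itself is in neither. Worked on this step, the rule by the count of molecules gives -48.5 kcal/mol; computed: -49.3 kcal/mol; 0.8 kcal/mol apart, inside the count's margin of 2.0 kcal/mol. The class's rule on this step: -66.6 kcal/mol plus 16.8 kcal/mol gives -49.8 kcal/mol, 0.5 kcal/mol from the computed -49.3 kcal/mol, inside the class's margin of 1.7 kcal/mol; here the class's rule comes nearer.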